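The trifluoromethoxy member: `C/[CH:4]=[N+:5](/C)[O-:3].FC(F)(F)OC[C:2]#[CH:1]>>C[C@H:4]1[N:5](C)[O:3][CH:1]=[C:2]1COC(F)(F)F`. The fluoro member: `C/[CH:4]=[N+:5](/C)[O-:3].FC[C:2]#[CH:1]>>C[C@H:4]1[N:5](C)[O:3][CH:1]=[C:2]1CF`.

The pair shown is made of two reactions of a single class: each time, from left to right as drawn, a 1,3-dipolar cycloaddition of a nitrone to an alkyne.

The one change between the two reactions lies on the methylene carbon bonded to C2: the trifluoromethoxy member carries a trifluoromethoxy group there, the fluoro member a fluorine atom. The left-hand side of each reaction holds two separate molecules. One is the nitrone, with a methyl group on C4, a methyl group on N5, a C4-N5 double bond, a positive formal charge on N5 and a negative formal charge on O3. The other is a terminal alkyne with the C1-C2 triple bond, a hydrogen on C1 and the substituted methylene carbon on C2. The right-hand side of each reaction holds one molecule, built on a five-membered ring of C4, N5, O3, C1 and C2. Two new bonds join the former partners: C4-C2 and O3-C1. C4-N5 drops to a single bond, C2-C1 changes from a triple bond to a double bond, and the formal charges on N5 and O3 are gone. The changed group stands on none of the atoms whose bonds change: on both sides of each reaction, the methylene carbon lies between it and C2.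

Lower means more negative or less positive, and a lower member is named only where the two differ by more than 1.0 kcal/mol; the reaction energies compared are electronic ones, for the gas phase; right-hand side less left-hand side, taken between the separate, relaxed molecules of the two sides: that is either member's reaction energy; the same structures, those optimised at B3LYP-D3(BJ)/def2-SVP, are used at both levels.

The trifluoromethoxy member has a reaction energy of -53.1 kcal/mol at B3LYP-D3(BJ)/def2-SVP, the fluoro member one of -51.7 kcal/mol; the two differ by 1.4 kcal/mol, with the trifluoromethoxy member the lower.

At B3LYP-D3(BJ)/def2-TZVP the trifluoromethoxy member shows a reaction energy of -44.5 kcal/mol, the fluoro member one of -43.5 kcal/mol: too close to call, the difference being 1.0 kcal/mol.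

The difference, the fluoro member's reaction energy less the trifluoromethoxy member's, is itself a reaction energy: that of a formal exchange, the fluoro member's reaction run forwards and the trifluoromethoxy member's run backwards.

The step from B3LYP-D3(BJ)/def2-SVP to B3LYP-D3(BJ)/def2-TZVP changes the reaction energy of the trifluoromethoxy member by +8.6 kcal/mol and that of the fluoro member by +8.2 kcal/mol; the difference was +1.4 kcal/mol and becomes +1.0 kcal/mol: a change of 0.4 kcal/mol.

Within the class (482 counted pairs from 461 reactions), signs aside, the median is 7.5 kcal/mol for a reaction energy's shift and 0.6 kcal/mol for a difference's change, and 1.1 kcal/mol bounds the change in eight pairs out of ten; a lower member can be named at B3LYP-D3(BJ)/def2-SVP in 315 pairs: at B3LYP-D3(BJ)/def2-TZVP the same member is lower in 285, the other in none, and the call is too close in 30; the pairs counted for the class include this pair.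

On a further pair from this class, take the difference as it stands at B3LYP-D3(BJ)/def2-SVP and use that value at B3LYP-D3(BJ)/def2-TZVP: eight pairs out of ten stay within 1.1 kcal/mol; of the 315 ranked pairs the ranking survives in 285; for a single reaction energy the median shift is 7.5 kcal/mol: at least twice a difference's 0.6 kcal/mol; the counts compare one setting with the other and give no verdict on either level.

In this pair the difference changes by 0.4 kcal/mol, within the rule's 1.1 kcal/mol; the trifluoromethoxy member lies lower at B3LYP-D3(BJ)/def2-SVP, while at B3LYP-D3(BJ)/def2-TZVP no lower member can be named.

How often such an estimate holds was counted on some computed cases of the class; for further cases it may hold less often.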